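`COC(=O)c1ccc(-c2cc[c:6](-[c:3]3[n:5][o:1][c:9](=O)[o:4]3)s2)cc1`

We have a five-membered ring on the board, and we read it atom by atom. C3 is bonded to N5 and to O4, and it carries the sulfur ring through C6. N5 is bonded to O1, O1 to C9, and C9 is bonded to O4 and bears a carbonyl oxygen of its own. The methyl ester group stands on a benzene ring, and that benzene ring is attached to the sulfur ring at its other carbon next to sulfur.

Written out, the step is `COC(=O)c1ccc(-c2cc[c:6](-[c:3]3[n:5][o:1][c:9](=O)[o:4]3)s2)cc1>>COC(=O)c1ccc(-c2cc[c:6]([N:5]=[C:3]=[O:4])s2)cc1.O=[C:9]=[O:1]`.

As drawn, from left to right, this step is a loss of carbon dioxide from a dioxazolone to an isocyanate (the Lossen type).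

Now we compare the two sides, bond by bond. C6-N5 forms. C6-C3 breaks, N5-O1 breaks and C9-O4 breaks. On the right, C3-O4 rises to a double bond in the isocyanate, and O1-C9 gains double-bond character in carbon dioxide.

We optimise the saddle point and the minima on both sides at B3LYP-D3(BJ)/def2-SVP, and every other level here is a single point on those geometries. How high does the saddle point stand above the reactant? By how much does that number differ from level to level? And what does the reaction energy come to at each level?

For all that comes, the level is B3LYP-D3(BJ)/def2-SVP in the gas phase, the energies are given in electronic energy and a barrier is counted from the reactant at its lowest located minimum, unless something else is named. We begin with the differences, one level at a time.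

Set against B3LYP-D3(BJ)/def2-SVP, ωB97M-V/def2-TZVP//B3LYP-D3(BJ)/def2-SVP raises the barrier, counted from the reactant at its lowest located minimum, by 3.7 kcal/mol; both barriers are in electronic energy in the gas phase.

Next on the board is the other single-point level.

Set against B3LYP-D3(BJ)/def2-SVP, ωB97X-D/def2-TZVP//B3LYP-D3(BJ)/def2-SVP raises the barrier, counted from the reactant at its lowest located minimum, by 4.5 kcal/mol; both barriers are in electronic energy in the gas phase.

Now the barriers themselves, in the same order, with the geometry's own level in front. In the calculation, level after level on the same structures (the saddle point and the minima on both sides, from B3LYP-D3(BJ)/def2-SVP), the barrier in electronic energy above the reactant at its lowest located minimum in the gas phase reads 40.5 kcal/mol at B3LYP-D3(BJ)/def2-SVP, 44.2 kcal/mol at ωB97M-V/def2-TZVP and 45.0 kcal/mol at ωB97X-D/def2-TZVP.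

That leaves the energy between the two sides, the last of our questions. The calculation gives a reaction energy of -39.5 kcal/mol in electronic energy between the separate, relaxed molecules of the two sides at B3LYP-D3(BJ)/def2-SVP in the gas phase. Beside it on the board we write a reaction energy of -35.8 kcal/mol in electronic energy between the separate, relaxed molecules of the two sides at ωB97M-V/def2-TZVP//B3LYP-D3(BJ)/def2-SVP in the gas phase. The third entry in our column is a reaction energy of -40.4 kcal/mol in electronic energy between the separate, relaxed molecules of the two sides at ωB97X-D/def2-TZVP//B3LYP-D3(BJ)/def2-SVP in the gas phase.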